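`O=c1o[cH:2][cH:3][cH:9][cH:8]1.C[Se][CH:5]=[CH2:1]>>C[Se][C@H:5]1[C@@H:8]2C(=O)O[C@@H:2]([CH:3]=[CH:9]2)[CH2:1]1`

`O=c1o[cH:2][cH:3][cH:9][cH:8]1.C1CC1[CH:5]=[CH2:1]>>O=C1O[C@@H:2]2[CH:3]=[CH:9][C@H:8]1[C@@H:5](C1CC1)[CH2:1]2`

Read from left to right, both reactions drawn here are of one class: each is a Diels-Alder reaction of a 2-pyrone with an alkene.

The single change between the two structures is the group on C5 of the alkene: the methylseleno member carries a methylseleno group there, bonded through selenium, and the cyclopropyl member carries a cyclopropyl group, a three-membered carbon ring bonded through one of its carbons. The pyrone is the same in both: a six-membered unsaturated lactone ring in which C2 stands next to the ring oxygen, C8 next to the carbonyl carbon, and C3 and C9 between them. In each alkene, C5 is double-bonded to C1, a methylene end. Two bonds form in both reactions, C8-C5 and C2-C1, and none breaks. C5-C1 drops to a single bond, C8-C9 and C3-C2 drop to single bonds, and C9-C3 rises to a double bond. The changed group sits directly on C5, an atom that gains a bond; C1, the other alkene carbon, bears hydrogen atoms alone. Each product is a bicyclic lactone with C2 and C8 as bridgeheads, joined by three bridges: C3 and C9, now a carbon-carbon double bond; C5 and C1; and the ring oxygen with the carbonyl carbon. The group stays on C5, beside the bridgehead C8.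

Each structure is optimised at B3LYP-D3(BJ)/def2-SVP, and the harmonic frequencies are computed on it at the same level; a barrier means, for both members, the height above the separated molecules; no lower barrier is named where the two lie within 1.0 kcal/mol; the barriers are given at B3LYP-D3(BJ)/def2-SVP, in the gas phase, all of them; 298.15 K and 1 atm, ideal gas, are the conditions of the free energies; the free energy, unlike the electronic energy, counts that two separate molecules give up free motion to reach one saddle point.

In electronic energy, the methylseleno member has a barrier of 15.2 kcal/mol and the cyclopropyl member one of 16.4 kcal/mol; the gap is 1.2 kcal/mol, and the lower barrier is the methylseleno member's.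

In free energy one finds a barrier of 29.1 kcal/mol for the methylseleno member and of 31.0 kcal/mol for the cyclopropyl member, a gap of 1.9 kcal/mol with the methylseleno member as the lower.

The methylseleno member's barrier moves by +13.9 kcal/mol from electronic energy to free energy, the cyclopropyl member's by +14.6 kcal/mol; the gap between the two, counted as the cyclopropyl member's barrier less the methylseleno member's, changes from +1.2 kcal/mol to +1.9 kcal/mol, by 0.7 kcal/mol.

For the 178 pairs counted in this class, which 125 reactions make up, the median size of a barrier's move is 15.0 kcal/mol, that of a gap's move 0.4 kcal/mol; 0.7 kcal/mol or less is the move of eight gaps in ten; 128 of the pairs have a gap that is called in electronic energy: in free energy the order is kept in 116 of these, turned round in 1 and too close to call in 11; the count takes in this pair too.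

If a further pair of this class is in question, the gap in electronic energy stands for the gap in free energy, give or take 0.7 kcal/mol in eight cases of ten; the barriers themselves move at least twice as far: 15.0 kcal/mol in the median against 0.4 kcal/mol; these numbers leave aside how near the harmonic treatment comes to the truth.

The gap of this pair moves by 0.7 kcal/mol, which lies within the 0.7 kcal/mol that covers eight cases of ten; the methylseleno member has the lower barrier in electronic energy and in free energy alike: the order holds.

How often such an estimate holds was counted on some computed cases of the class; for further cases it may hold less often.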